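The first look falls on the step as drawn: `C/[C:1]([N:6]=[N+:5]=[N-:7])=[N:3]\c1ccc([N+](=O)[O-])cc1>>C[c:1]1[n:6][n:5][n:7][n:3]1-c1ccc([N+](=O)[O-])cc1`. The forecaster reasoned that the lone pair of the imine nitrogen N3 would attack the terminal azide nitrogen N7. As drawn, from left to right, this step is an azide-tetrazole ring closure.

The drawing gives the connections. C1 carries a methyl group, is joined to N6 of the azide chain and has a double bond to N3. The chain runs from N6 through N5 to N7, with the formal positive charge on N5 and the formal negative charge on N7. N3 carries a phenyl ring, and a nitro group stands para to N3 on that ring. The product holds a five-membered ring of one carbon and four nitrogen atoms. N3-N7 is the one new bond, and it closes this ring. C1-N6, N3-C1 and N5-N7 join the same atoms on each side of the arrow.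

The forecaster reasoned that the nitrophenyl group on N3 would pull electron density away from the attacking nitrogen. It reasoned that N3 would then be a weaker nucleophile, and that the closure should be harder than for an alkyl-substituted imine. The forecaster expected the nitro group to add to the barrier. It thought that the same aryl group would stabilize the open azide relative to the tetrazole. The forecaster concluded that the step should be only modestly exothermic or close to thermoneutral. That balance should push the transition state toward the middle of the path. The forecaster pictured N3-N7 as still long at the transition state, short of the final ring bond. The forecaster concluded that the transition state should sit centrally.

The calculation now takes up these questions in turn, beginning with the shape of the path. The path runs in one stage. The saddle point on this path has a single imaginary frequency of 262i cm-1.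

Energies come next, and energies are given in electronic energy at ωB97M-V/def2-TZVP//B3LYP-D3(BJ)/def2-SVP in the gas phase, unless something else is named, and a barrier is counted from the minimum at the reactant end of the path. For the climb from the open form to the saddle point, the calculation gives a 15.8 kcal/mol barrier in electronic energy above the minimum at the reactant end of the path at ωB97M-V/def2-TZVP//B3LYP-D3(BJ)/def2-SVP in the gas phase. The blind forecast of 18.0 kcal/mol for the barrier in electronic energy above the minimum at the reactant end of the path at ωB97M-V/def2-TZVP//B3LYP-D3(BJ)/def2-SVP in the gas phase lies 2.2 kcal/mol over the calculated value. The step as a whole comes to a -15.2 kcal/mol reaction energy in electronic energy between the minima at the two ends of the path at ωB97M-V/def2-TZVP//B3LYP-D3(BJ)/def2-SVP in the gas phase. At this level, the step is more exothermic than the forecaster expected.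

The geometry of the closing bond is the next question. The optimised ring has N3-N7 at 1.36 Å at the product end of the path. The saddle point has N3-N7 at 2.13 Å at the transition state. The forecast of 2.05 Å for N3-N7 is 0.08 Å shorter than the calculated value and counts as a hit.

The electronic structure of the saddle point remains to be read, and the charges are IAO charges and the bond orders are of Wiberg's kind, in the IAO basis, at B3LYP-D3(BJ)/def2-SVP. At the two atoms of the new bond, the open form has N3 with a charge of -0.31 e at the reactant end of the path and N7 with a charge of -0.10 e. The saddle point has N3 with a charge of -0.24 e at the transition state and N7 with a charge of -0.05 e. Among the bond orders at that point stand N3-N7 with a bond order of 0.34, C1-N6 with a bond order of 1.18 and N3-C1 with a bond order of 1.64. Alongside them comes N5-N7 with a bond order of 2.21. N3-N7 has covered 26% of the way to its product bond order. On the position of the saddle point along the path, the blind forecast that the transition state would be central does not hold: the saddle point is early.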